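Before any number is trusted, what do the drawn structures themselves say? The reactant `N/[N:3]=[CH:2]/[CH:4]=[N:8]/O` is an open chain. N3 carries an amino group and is double-bonded to C2; C2 is joined by a single bond to C4; C4 is double-bonded to N8, which carries a hydroxyl group. C2 and C4 each hold one hydrogen. The product `N[n:3]1[n:8](O)[cH:4][cH:2]1` is a ring that contains just these four atoms, with the amino group still on N3 and the hydroxyl group still on N8.

What has to change to get from one to the other? N8-N3 forms, and this is the one new bond. C2-N3 drops to a single bond and C4-N8 drops to a single bond, while C4-C2 rises to a double bond. At the saddle point the reacting atoms form a ring of four atoms. The geometries of the saddle point and of the minima on both sides were optimised at B3LYP-D3(BJ)/def2-SVP in the gas phase.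

How high is the climb to that saddle point? A height means nothing until its convention is fixed, and here what follows is electronic energy at B3LYP-D3(BJ)/def2-SVP in the gas phase wherever nothing else is named, with each barrier counted from the minimum at the reactant end of the path. With that settled, the ring closure comes with a barrier of 47.2 kcal/mol in electronic energy above the minimum at the reactant end of the path at B3LYP-D3(BJ)/def2-SVP in the gas phase.

Is that the only number a sceptic has to know for this ring closure? A single-point evaluation yields a barrier of 47.7 kcal/mol in electronic energy above the minimum at the reactant end of the path at B3LYP/def2-SVP//B3LYP-D3(BJ)/def2-SVP in the gas phase. A further single-point evaluation delivers a barrier of 44.2 kcal/mol in electronic energy above the minimum at the reactant end of the path at ωB97M-V/def2-TZVP//B3LYP-D3(BJ)/def2-SVP in the gas phase.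

Where does the closed ring lie against the open chain? The calculation finds a reaction energy of 46.4 kcal/mol in electronic energy between the minima at the two ends of the path at B3LYP-D3(BJ)/def2-SVP in the gas phase. Beside it stands a reaction energy of 47.1 kcal/mol in electronic energy between the minima at the two ends of the path at B3LYP/def2-SVP//B3LYP-D3(BJ)/def2-SVP in the gas phase. Then comes a reaction energy of 40.5 kcal/mol in electronic energy between the minima at the two ends of the path at ωB97M-V/def2-TZVP//B3LYP-D3(BJ)/def2-SVP in the gas phase.

What does the dispersion term do to the barrier? In this case, at B3LYP-D3(BJ)/def2-SVP, in electronic energy, the D3(BJ) dispersion term moves the barrier, counted from the minimum at the reactant end of the path, by 0.5 kcal/mol, which counts as about the same. And which shift is still to be told? Here, in electronic energy in the gas phase, the change from B3LYP-D3(BJ)/def2-SVP to ωB97M-V/def2-TZVP//B3LYP-D3(BJ)/def2-SVP lowers the barrier, counted from the minimum at the reactant end of the path, by 3.0 kcal/mol.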